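`N#CC[N:4]=[N+:6]=[N-:9].COC(=O)C[C:5]#[CH:7]>>COC(=O)C[c:5]1[n:4](CC#N)[n:6][n:9][cH:7]1`

`CC(C)[N:4]=[N+:6]=[N-:9].COC(=O)C[C:5]#[CH:7]>>COC(=O)C[c:5]1[n:4](C(C)C)[n:6][n:9][cH:7]1`

As drawn, from left to right, either reaction is a 1,3-dipolar cycloaddition of an azide to an alkyne.

The alkyne is identical in both reactions, and it is a terminal one: C5 and C7 are joined by a triple bond, C7 carries the hydrogen, and C5 carries a methylene group that links it to a methyl ester group. Each azide is a chain of three nitrogens: N4, which bears the carbon substituent, then the central N6 with a formal positive charge, then the terminal N9 with a formal negative charge. In both the cyanomethyl member and the isopropyl member, two bonds form, N4-C5 and N9-C7, and both close one ring. The one group that is changed stands directly on N4, an atom that gains a bond. In the cyanomethyl member, N4 carries a methylene group bearing a cyano group; in the isopropyl member, it carries a carbon bearing two methyl groups and one hydrogen. Each product is a triazole, a ring of five atoms that runs N4, N6, N9, C7, C5. C7 keeps its hydrogen and C5 keeps the methylene group with the ester, so this chain and the changed group stand on neighbouring ring atoms.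

Electronic energy and the gas phase apply to every barrier here; two barriers that lie 1.0 kcal/mol or less apart count as too close to call; either member's barrier starts from the separated molecules; the geometries come from B3LYP-D3(BJ)/def2-SVP for both levels. At B3LYP-D3(BJ)/def2-SVP the calculation gives 8.7 kcal/mol for the cyanomethyl member and 10.8 kcal/mol for the isopropyl member: the cyanomethyl member has the lower barrier, by 2.1 kcal/mol. The barriers at B3LYP-D3(BJ)/def2-TZVP are 13.4 kcal/mol for the cyanomethyl member and 15.7 kcal/mol for the isopropyl member; between the two lies a gap of 2.3 kcal/mol, the cyanomethyl member being the lower. The cyanomethyl member's barrier moves by +4.7 kcal/mol from B3LYP-D3(BJ)/def2-SVP to B3LYP-D3(BJ)/def2-TZVP, the isopropyl member's by +4.9 kcal/mol; the gap between the two, counted as the isopropyl member's barrier less the cyanomethyl member's, changes from +2.1 kcal/mol to +2.3 kcal/mol, by 0.2 kcal/mol. For the 420 pairs counted in this class, which 327 reactions make up, the median size of a barrier's move is 3.9 kcal/mol, that of a gap's move 0.3 kcal/mol; 0.7 kcal/mol or less is the move of eight gaps in ten; the order that is called at B3LYP-D3(BJ)/def2-SVP, in 226 pairs, stands at B3LYP-D3(BJ)/def2-TZVP in 183, is turned round in 1 and is too close to call in 42; this pair is one of those counted. With a further pair of the class in view, the estimate of the gap at B3LYP-D3(BJ)/def2-TZVP is the gap at B3LYP-D3(BJ)/def2-SVP, to within 0.7 kcal/mol in eight cases of ten; a barrier by itself moves by 3.9 kcal/mol in the median, at least twice as far as a gap (0.3 kcal/mol); what is counted is what the change of level does to a pair's gap, not the error of either level. This pair's gap moves by 0.2 kcal/mol, within the allowance of 0.7 kcal/mol; the cyanomethyl member has the lower barrier at B3LYP-D3(BJ)/def2-SVP and at B3LYP-D3(BJ)/def2-TZVP alike: the order holds.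

How often such an estimate holds was counted on some computed cases of the class; for further cases it may hold less often.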